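Which groups sit on the reacting atoms of `[CH:1]#[N+:3][NH-:5].CC(=O)c1ccc([C:2]#[C:6]C)cc1>>CC(=O)c1ccc(-[c:2]2[cH:1][n:3][nH:5][c:6]2C)cc1`? C1 carries one hydrogen and is triply bonded to N3. N3 bears the positive formal charge and is joined to N5, which carries one hydrogen and the negative formal charge. C2 and C6 are the two alkyne carbons: C2 bears a phenyl ring with an acetyl group in the para position, and C6 bears a methyl group.

What has to change? Two bonds form, C1-C2 and N5-C6. The ring that closes holds five atoms, two nitrogens and three carbons. The step drawn here, read from left to right, is a 1,3-dipolar cycloaddition of a nitrile imine to an alkyne.

What do the structures alone promise? The forecaster reasoned that the dipole was reactive and that its frontier orbitals lay close to those of the conjugated alkyne. It expected this to ease the climb. The forecaster thought that the acetyl group would withdraw electron density and help C1 attack C2, but it mistook the site: that withdrawal makes C6, not C2, the more electrophilic alkyne carbon. The internal alkyne should pay a price, since its triple bond would have to bend. The forecaster assumed some stabilization already gained in the complex of the two partners. For the reaction energy, the forecaster reasoned that two pi bonds would be traded for two new sigma bonds. It expected a downhill step ending in a ring conjugated to the aryl group.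

How high is the climb? For what comes now, the level is ωB97M-V/def2-TZVP//B3LYP-D3(BJ)/def2-SVP in the gas phase, the energies are given in electronic energy and a barrier is counted from the complex of the two partners, unless something else is named. The calculation finds a 15.1 kcal/mol barrier above the complex of the two partners, in electronic energy at ωB97M-V/def2-TZVP//B3LYP-D3(BJ)/def2-SVP in the gas phase. The blind forecast of 13.0 kcal/mol for the barrier in electronic energy above the complex of the two partners at ωB97M-V/def2-TZVP//B3LYP-D3(BJ)/def2-SVP in the gas phase came out 2.1 kcal/mol too low.

Does the kind of energy change that number? The first correction brings a 15.3 kcal/mol barrier above the complex of the two partners, in electronic energy with zero-point energy at ωB97M-V/def2-TZVP//B3LYP-D3(BJ)/def2-SVP in the gas phase. Enthalpy comes next, with a 14.3 kcal/mol barrier above the complex of the two partners, in enthalpy at ωB97M-V/def2-TZVP//B3LYP-D3(BJ)/def2-SVP in the gas phase. The harmonic treatment shows an 18.2 kcal/mol barrier above the complex of the two partners, in free energy (harmonic, 1 atm) at ωB97M-V/def2-TZVP//B3LYP-D3(BJ)/def2-SVP in the gas phase. Treating the low modes separately brings a 17.0 kcal/mol barrier above the complex of the two partners, in free energy (low modes after Grimme, 1 atm) at ωB97M-V/def2-TZVP//B3LYP-D3(BJ)/def2-SVP in the gas phase. The standard state of a free energy for dissolved species names the fixed concentration of each species to which that free energy refers, in place of a fixed gas pressure. On that footing the harmonic treatment has an 18.2 kcal/mol barrier above the complex of the two partners, in free energy (harmonic, 1 M) at ωB97M-V/def2-TZVP//B3LYP-D3(BJ)/def2-SVP in the gas phase. The low-mode treatment has a 17.0 kcal/mol barrier above the complex of the two partners, in free energy (low modes after Grimme, 1 M) at ωB97M-V/def2-TZVP//B3LYP-D3(BJ)/def2-SVP in the gas phase.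

What do other levels make of the same geometries? One set of structures, the saddle point and the minima on both sides as optimised at B3LYP-D3(BJ)/def2-SVP, gives a barrier in electronic energy above the complex of the two partners in the gas phase of 14.3 kcal/mol at B3LYP-D3(BJ)/def2-SVP, 14.7 kcal/mol at B3LYP/6-31G(d), 16.4 kcal/mol at M06-2X/def2-TZVP and 15.1 kcal/mol at ωB97M-V/def2-TZVP. Two of these numbers can be set against a third. Going from B3LYP-D3(BJ)/def2-SVP to B3LYP/6-31G(d)//B3LYP-D3(BJ)/def2-SVP, in electronic energy in the gas phase, moves the barrier, counted from the complex of the two partners, by 0.4 kcal/mol: the two values count as about the same. Going from B3LYP-D3(BJ)/def2-SVP to M06-2X/def2-TZVP//B3LYP-D3(BJ)/def2-SVP, in electronic energy in the gas phase, raises the barrier, counted from the complex of the two partners, by 2.1 kcal/mol.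

Does a surrounding medium change the height? For the first solvent, at B3LYP-D3(BJ)/def2-SVP, in electronic energy, a conductor-like polarizable continuum model of acetonitrile in place of the gas phase moves the barrier, counted from the complex of the two partners, by 0.4 kcal/mol: the two values count as about the same, and at B3LYP-D3(BJ)/def2-SVP, in electronic energy, the SMD (solvation model based on density) continuum model of acetonitrile in place of the gas phase moves the barrier, counted from the complex of the two partners, by 0.0 kcal/mol: the two values count as about the same. For the second solvent, at B3LYP-D3(BJ)/def2-SVP, in electronic energy, a conductor-like polarizable continuum model of toluene in place of the gas phase moves the barrier, counted from the complex of the two partners, by 0.2 kcal/mol: the two values count as about the same, and at B3LYP-D3(BJ)/def2-SVP, in electronic energy, the SMD (solvation model based on density) continuum model of toluene in place of the gas phase moves the barrier, counted from the complex of the two partners, by 0.2 kcal/mol: the two values count as about the same.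

Where does the step lead? The path ends with a reaction energy of -104.9 kcal/mol between the minima at the two ends of the path, in electronic energy at ωB97M-V/def2-TZVP//B3LYP-D3(BJ)/def2-SVP in the gas phase. The geometry's own level has a reaction energy of -100.9 kcal/mol between the minima at the two ends of the path, in electronic energy at B3LYP-D3(BJ)/def2-SVP in the gas phase. The blind forecast of -72.0 kcal/mol for the reaction energy in electronic energy between the minima at the two ends of the path at ωB97M-V/def2-TZVP//B3LYP-D3(BJ)/def2-SVP in the gas phase came out 32.9 kcal/mol too high.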